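`CC1(C(/C=[CH:2]/[C:1](=O)[N:9]2[CH2:3][CH2:10][CH:5]([CH2:6][CH2:4]2)[C:8]([NH2:7])=O)=C(CCC1)C)C`

The part that moves is the saturated ring C4-C6-C5-C10-C3-N9, and everything else in these notes hangs off it. Here is the whole molecule: `CC1(C(/C=[CH:2]/[C:1](=O)[N:9]2[CH2:3][CH2:10][CH:5]([CH2:6][CH2:4]2)[C:8]([NH2:7])=O)=C(CCC1)C)C`. N9 is the ring nitrogen and also an amide nitrogen, bonded to the carbonyl carbon C1. From C1 an alkene through C2 runs out to a cyclohexene ring carrying methyl groups. Across the ring from N9 sits C5, the only ring carbon with a substituent: it holds C8, the carbon of a primary amide whose nitrogen is N7. C3 and C4 flank N9, and C6 and C10 flank C5, all of them plain methylene carbons.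

The step is a piperidine ring moving out of its chair. Start and end are drawn alike, with the same atoms and the same bonds, and only the shape differs. The neural network potential OrbMol v2 yielded both energies and geometries.

Before reading any result, here are my questions. What shapes sit at the two ends of the step? Which way does C8 point in the starting chair? Does N9, with its bonds to C1, C3 and C4, keep its geometry along the way? Does the C1-N9 bond turn as the ring folds? Does the amide on C5 sit still? And what does the step cost?

Now the answers, in order. The two minima are a chair and a twist-boat. The chair is the one in which C8 on C5 is axial. The path starts from this chair, which need not be the lower one. The sum of the three bond angles at N9 goes from about 355° in the chair to 359° at the top of the barrier and to about 360° in the twist-boat. The twist about C1-N9 (zero when flat) is about 5° at the top of the barrier. A turn about C5-C8 comes with the motion. The potential mimics ωB97M-V in def2-TZVPD. That settles the geometry, and the energies come next. Gas-phase electronic energy is meant, counted from the first minimum. The climb out of the chair takes a barrier of 7.2 kcal/mol. The barrier comes from one starting conformer. The step ends 2.1 kcal/mol above its start, and that leaves 5.1 kcal/mol for the reverse step. These notes cover this leg of the ring's motion and its end points. The step stops before the other chair, which was not calculated.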